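How much does the barrier of this step depend on the level of theory I pick?

Let us begin with the drawing: `[CH:9]#[N+:8][CH2-:7].CC(=O)N(C)C[C:1]#[CH:4]>>CC(=O)N(C)C[C:1]1=[CH:4][CH2:7][N:8]=[CH:9]1`. In the molecule on the left, C9 carries one hydrogen and a triple bond to N8, which bears the formal positive charge, and C7 is a methylene end with the formal negative charge. In its partner, C4 is the alkyne end with a hydrogen, and C1 carries a methylene group joined to an amide nitrogen, which holds a methyl group and an acetyl group. Two bonds form, C9-C1 and C7-C4, and C1-C4 and N8-C9 each drop to a double bond. The product as drawn has a five-membered ring, with the amide side chain on C1.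

As drawn, from left to right, this step is a 1,3-dipolar cycloaddition of a nitrile ylide to an alkyne.

Now to your question. The saddle point and the minima on both sides were optimised at B3LYP-D3(BJ)/def2-SVP, and each other level is a single point on those geometries. How high is the barrier at the level of the geometry itself? Here the level is B3LYP-D3(BJ)/def2-SVP in the gas phase, energies are told in electronic energy and a barrier is measured from the separated molecules, save where something else is named. The calculation arrives at a barrier that comes to 3.8 kcal/mol above the separated molecules, in electronic energy at B3LYP-D3(BJ)/def2-SVP in the gas phase. Between the two sides it finds a reaction energy of -94.6 kcal/mol between the separate, relaxed molecules of the two sides, in electronic energy at B3LYP-D3(BJ)/def2-SVP in the gas phase.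

What does the next level give? Single points on the same geometries yield a barrier that comes to 5.0 kcal/mol above the separated molecules, in electronic energy at M06-2X/6-311+G(d,p)//B3LYP-D3(BJ)/def2-SVP in the gas phase. For the whole reaction there is a reaction energy of -94.9 kcal/mol between the separate, relaxed molecules of the two sides, in electronic energy at M06-2X/6-311+G(d,p)//B3LYP-D3(BJ)/def2-SVP in the gas phase. In electronic energy in the gas phase, the change from B3LYP-D3(BJ)/def2-SVP to M06-2X/6-311+G(d,p)//B3LYP-D3(BJ)/def2-SVP raises the barrier, counted from the separated molecules, by 1.2 kcal/mol.

And the remaining level? Single points on those geometries yield a barrier that comes to 7.9 kcal/mol above the separated molecules, in electronic energy at ωB97X-D/def2-TZVP//B3LYP-D3(BJ)/def2-SVP in the gas phase. For the whole reaction there is a reaction energy of -96.8 kcal/mol between the separate, relaxed molecules of the two sides, in electronic energy at ωB97X-D/def2-TZVP//B3LYP-D3(BJ)/def2-SVP in the gas phase. In electronic energy in the gas phase, the change from B3LYP-D3(BJ)/def2-SVP to ωB97X-D/def2-TZVP//B3LYP-D3(BJ)/def2-SVP raises the barrier, counted from the separated molecules, by 4.1 kcal/mol.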